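What comes to mind on seeing `C[Se@:5]([CH2:4][C:2](c1cccc(Cl)c1)=[CH2:6])=[O:8]>>C[Se:5][O:8][CH2:6][C:2](c1cccc(Cl)c1)=[CH2:4]`? The forecaster thought of one concerted motion.

I read the drawing before anything else. Se5 carries a methyl group, O8 and C4. C4 is joined to C2. C2 carries the chlorophenyl ring and is double-bonded to C6. In the product O8 sits on C6 and stays on Se5. So C6-O8 forms and C4-Se5 breaks. C2-C4 rises to a double bond. C6-C2 drops to a single bond. Se5-O8 drops to a single bond. I count the reacting atoms: Se5, O8, C6, C2, C4. At the transition state they form a ring of five atoms. That is the map, and I move on.

As drawn, from left to right, this step is a [2,3]-sigmatropic rearrangement of an allylic sulfoxide or selenoxide (the Mislow-Evans type).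

Now I follow the forecaster's reasoning, one step at a time. The forecaster reasoned that this shift should be easy for selenium. It thought the carbon-selenium bond long and weak. It reasoned that the polarized selenium-oxygen bond would make the oxygen nucleophilic. The forecaster judged that the product would be markedly more stable than the reactant. It concluded that a strongly exothermic cyclic process should have a low barrier. It expected an early transition state. There the breaking bond should have stretched only moderately. The forming bond should still be long.

Now the calculation, and the energies come first. The level is ωB97X-D/def2-TZVP//B3LYP-D3(BJ)/def2-SVP in the gas phase, the energies are given in electronic energy and a barrier is counted from the minimum at the reactant end of the path, unless something else is named. I want the shape of the path. The path has a single stage. Next I settle the overall balance. The calculation puts it at a -12.3 kcal/mol reaction energy between the minima at the two ends of the path, in electronic energy at ωB97X-D/def2-TZVP//B3LYP-D3(BJ)/def2-SVP in the gas phase. I commit to the height now. The climb comes out as a 17.6 kcal/mol barrier above the minimum at the reactant end of the path, in electronic energy at ωB97X-D/def2-TZVP//B3LYP-D3(BJ)/def2-SVP in the gas phase. The blind forecast of 11.0 kcal/mol for the barrier in electronic energy above the minimum at the reactant end of the path at ωB97X-D/def2-TZVP//B3LYP-D3(BJ)/def2-SVP in the gas phase lies 6.6 kcal/mol under the calculated value.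

Geometry is my next stop, and I start with the new bond. The optimised structures have a C6-O8 distance of 1.42 Å at the product end of the path, and then a C6-O8 distance of 2.10 Å at the transition state. The forecast of 2.10 Å for C6-O8 is exactly the calculated value and counts as a hit.

The bond that breaks is the other one to check. In the calculation I find a C4-Se5 distance of 2.02 Å at the reactant end of the path, and then a C4-Se5 distance of 2.46 Å at the transition state. The forecast of 2.35 Å for C4-Se5 is 0.11 Å shorter than the calculated value and counts as a hit.

One question remains, the look of the saddle point. By bond order is meant the Wiberg bond order in the IAO basis, by charge the IAO charge, at B3LYP-D3(BJ)/def2-SVP. I read a C6-O8 bond order of 0.34 at the transition state and a C4-Se5 bond order of 0.44. The remaining three bonds stand at a C2-C4 bond order of 1.36, a C6-C2 bond order of 1.46 and an Se5-O8 bond order of 1.17. I put these on a scale from reactant to product. C6-O8 has covered 33% of the way to its product bond order. C4-Se5 has covered 45% of the way to its product bond order. On average the two forming and breaking bonds stand at 39% of their change in bond order. The blind forecast that the transition state would be early holds: this is an early transition state.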